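Put yourselves where the forecaster stood. It could see the structures, the bonds that change, the level and the medium. It could see no number of the calculation. You now have the same drawing in front of you: `c1cc(F)cc(c1C(NC[C@@]1(CN(c2ncnc3[nH]cc(C#N)c23)CC1)[NH2+:10][C@:5](OC(C)(C)C)([O-:11])Oc1ccccc1)=O)F.c1[nH:9][c:6](=[O:1])ccc1>>C(#N)c1c[nH]c2c1c(N1CC[C@](C1)([NH:10][C@:5](OC(C)(C)C)([OH:11])Oc1ccccc1)CNC(c1c(F)cc(F)cc1)=O)ncn2.[OH:1][c:6]1[n:9]cccc1`.

Read it with me. What sits on C5? There is a tert-butoxy group, a phenoxy group, O11 with a formal negative charge and N10 with a formal positive charge. N10 carries H10. In the pyridone, N9 carries H9 and C6 carries O1. The step is a proton relay by way of 2-pyridone that turns a zwitterionic tetrahedral adduct into the neutral form. Which bonds are involved? O11-H9 and H10-O1 form, while N10-H10 and N9-H9 break. On the right of the arrow, O1-C6 becomes single, and the adduct carries neither formal charge.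

What did the forecaster make of this drawing? The forecaster argued that nothing would screen the separated charges around C5. It reasoned that the alkoxide should be a strong base and the ammonium a strong acid. The forecaster reasoned that neutralising the charges should release a great deal of energy. It mistook the hydroxypyridine for the less favoured tautomer, though in the gas phase this form is slightly more stable than the pyridone, and expected the supposed cost to offset that release only in part. The forecaster judged that such a strongly downhill step should keep the barrier down and need little heavy-atom motion.

What about the lengths? The forecaster reasoned that the alkoxide should be the strongest driving force and should pull H9 first. It expected N9-H9 to be clearly stretched at the transition state for that reason. The forecaster pictured O1 growing more basic as the pyridone ring took on anionic character. It expected O1 then to draw H10 from N10. It expected N10-H10 to be only moderately lengthened at the transition state because the ammonium proton should follow the first transfer.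

Now you can turn to the calculation. Both geometries and energies were computed with the neural network potential OrbMol v2. The measure is gas-phase electronic energy, from the starting minimum, unless noted; at the start of the path the molecules lie together as a single complex.

What separates the two sides in energy? The step carries a -2.5 kcal/mol reaction energy, between the two end minima, the products staying together as one complex. And how high is the climb? The calculation gives the step a barrier of 4.9 kcal/mol. The blind forecast of 2.0 kcal/mol for the barrier lies 2.9 kcal/mol under the calculated value. The barrier comes from a single starting conformer.

Look next at the transition state, and take the two bonds that form. O11-H9 in the transition structure, 1.15 Å, is shorter than H10-O1, 1.48 Å. In the product, you read an O11-H9 distance of 1.00 Å at the product end and an H10-O1 distance of 1.00 Å in the path's last minimum.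

Lengths are one measure, and bond orders are another. The Wiberg bond orders were taken from GFN2-xTB. The saddle point has a bond order of 0.51 for O11-H9 in the transition state and a bond order of 0.20 for H10-O1. Two bonds between heavy atoms carry numbers too, and there you find a bond order of 1.14 for C5-O11 and a bond order of 1.35 for O1-C6. And the two bonds that break? Their values are a bond order of 0.69 for N10-H10 and a bond order of 0.35 for N9-H9.

Now take the lengths of those two bonds. In the reactant you find an N10-H10 length of 1.05 Å at the reactant end of the path and an N9-H9 distance of 1.05 Å at the path's start. At the saddle point you meet an N10-H10 distance of 1.11 Å in the transition state. The guess of 1.15 Å for N10-H10 is 0.04 Å longer than the calculated value. Then comes an N9-H9 distance of 1.36 Å in the transition structure. The forecast of 1.30 Å for N9-H9 is 0.06 Å shorter than the calculated value. The potential stands in for ωB97M-V in def2-TZVPD. A shift fitted to DFT on like steps lowered the energy of the saddle point by three tenths of a kcal/mol.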